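Which bonds change in the reaction `C/[N+:5]([O-:7])=[CH:9]/C#N.COC(=O)[C:2]#[N:4]>>COC(=O)[C:2]1=[N:4][C@@H:9](C#N)[N:5](C)[O:7]1`, how far is its barrier corrected, and what margin belongs to a further reaction of its class?

The ring of atoms in which the bonds change is the ring that the reacting atoms form at the saddle point, and it has five atoms: C9, N5, O7, C2 and N4. The step drawn here, read from left to right, is a 1,3-dipolar cycloaddition of a nitrone to a nitrile.

The nitrone supplies three of these atoms. N5 carries a formal positive charge and a methyl group. It is joined to O7, which carries a formal negative charge, and by a double bond to C9. C9 bears one hydrogen and a cyano group. The nitrile supplies the other two atoms, C2 and N4, joined by a triple bond. N4 is the end atom of this molecule and bears no substituent, while C2 bears the ester group through its carbonyl carbon. That ester group and the cyano group on C9 stand unchanged on both sides of the reaction as drawn.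

Two bonds form: C9-N4 joins the carbon of the nitrone to the nitrogen of the nitrile, and O7-C2 joins the oxygen of the nitrone to the carbon of the nitrile. In the same step, C9-N5 drops to a single bond and N4-C2 drops to a double bond.

The product holds a new five-membered ring with no formal charges. In it, C9 is a stereocentre bearing hydrogen, the cyano group, N4 and N5, and C2 bears the ester group and O7.

Both barriers count from the separated molecules, at B3LYP-D3(BJ)/def2-SVP in the gas phase, with geometries and harmonic frequencies of that level; in this class two molecules meet at the saddle point.

Zero-point energy is what a molecule's vibrations keep at absolute zero; a barrier takes in its change from starting point to saddle point.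

This reaction's barrier: 12.3 kcal/mol in electronic energy, 13.3 kcal/mol with zero-point energy; the correction is +1.0 kcal/mol.

49 reactions of the class are counted: their median correction is +1.5 kcal/mol, and four of five run from +1.1 kcal/mol to +1.7 kcal/mol.

What to try on a further reaction of the class: add 1.5 kcal/mol, allow a margin of 0.4 kcal/mol; at least four cases in five stayed inside that.

For this reaction the sum is 13.8 kcal/mol, the computed barrier 13.3 kcal/mol: a gap of 0.5 kcal/mol, outside the margin.

How often such an estimate holds was counted on some computed cases of the class; for further cases it may hold less often.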